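`C/[CH:8]=[CH:3]/[CH-:5][N+:6](c1ccc(C#N)cc1)=[CH2:1]>>C[C@H:8]1[CH2:1][N:6](c2ccc(C#N)cc2)[CH:5]=[CH:3]1`

`Cc1ccc([N+:6](=[CH2:1])[CH-:5]/[CH:3]=[CH:8]/C)cc1>>Cc1ccc([N:6]2[CH2:1][C@@H:8](C)[CH:3]=[CH:5]2)cc1`

The two reactions drawn here belong to one class: read from left to right, each is a 1,5-electrocyclisation of a C-vinyl azomethine ylide.

Same in both: the chain of five atoms C1, N6, C5, C3, C8, with a methyl group on C8. Each reactant is a neutral molecule with two formal charges. C1 is a methylene end, double-bonded to N6, and N6 carries the positive charge. C5 carries one hydrogen and the negative charge, and it is bonded to C3. C3-C8 is the double bond of the vinyl part. An aryl ring hangs on N6.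

The 4-cyanophenyl member and the 4-methylphenyl member close the same way. C1-C8 forms, the one new bond, joining the two ends of the chain. C5-C3 rises to a double bond, and N6-C1 and C3-C8 each drop to a single bond. No bond breaks as drawn. Each product is a neutral five-membered ring of N6, C1, C8, C3 and C5, with the aryl ring still on N6 and C8 now a stereocentre.

The one change is the para group of the aryl ring: a cyano group in the 4-cyanophenyl member, a methyl group in the 4-methylphenyl member. It sits further off, on no atom that gains or loses a bond and next to none, with the whole ring between it and N6.

Two barriers that lie 1.0 kcal/mol or less apart count as too close to call; a barrier means, for both members, the height above the reactant at its lowest located minimum; each structure is the one optimised in the gas phase, with the solvent model added by a single-point calculation; the kind of energy and the level stay the same throughout: electronic energy, at B3LYP-D3(BJ)/def2-SVP.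

In the gas phase the calculation gives 8.4 kcal/mol for the 4-cyanophenyl member and 9.4 kcal/mol for the 4-methylphenyl member: 1.0 kcal/mol apart, and so too close to call.

In a conductor-like polarizable continuum model of toluene the barrier is 8.3 kcal/mol for the 4-cyanophenyl member and 9.4 kcal/mol for the 4-methylphenyl member: the two lie 1.1 kcal/mol apart, and the 4-cyanophenyl member has the lower barrier.

Set against the gas phase, the conductor-like model of toluene moves the 4-cyanophenyl member's barrier by -0.1 kcal/mol and the 4-methylphenyl member's by 0.0 kcal/mol; the gap, the 4-methylphenyl member's barrier less the 4-cyanophenyl member's, goes from +1.0 kcal/mol to +1.1 kcal/mol: a move of 0.1 kcal/mol.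

Taking the counted pairs of the class together, 141 pairs of 99 reactions, a gap moves by 0.2 kcal/mol in the median where a barrier moves by 0.2 kcal/mol (sizes alone), and by 0.5 kcal/mol or less in eight pairs of ten; of the 72 pairs whose gap is called in the gas phase, the order in the conductor-like model of toluene is the same in 62, the reverse in none and too close to call in 10; the count takes in this pair too.

Turning to a further pair of the class, the gap in the gas phase carries over to the conductor-like model of toluene as it is, within 0.5 kcal/mol in eight cases of ten; a barrier's own median move, 0.2 kcal/mol, does not exceed a gap's 0.2 kcal/mol; none of these numbers says how accurate the continuum model is.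

With 0.1 kcal/mol, the move of this pair's gap lies within the allowance of 0.5 kcal/mol; in the gas phase the two are too close to call; in the conductor-like model of toluene the 4-cyanophenyl member has the lower barrier.

How often such an estimate holds was counted on some computed cases of the class; for further cases it may hold less often.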